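The step reads `[H]/N=[C:5](\C)[O:3]/[N:7]=[C:9](\C)O>>[H]/N=[C:5](\C)[C:9](C)(O)[N:7]=[O:3]`. The forecaster thought of it at once as a migration of the carbon C5 from O3 over to C9.

The structures can be read plainly. On the left, C5 carries a methyl group and an imino group, and it is tied through O3 to N7. N7 is double-bonded to C9, which carries a methyl group and a hydroxyl group. On the right, C5 sits on C9, and O3 remains on N7 as a nitroso group. C9-C5 forms and C5-O3 breaks, while O3-N7 rises to a double bond and C9-N7 drops to a single bond. The reacting atoms form a ring of four atoms at the transition state.

The forecaster reasoned that a migration through four centres would be geometrically awkward and poorly overlapped. It expected the barrier to carry that cost. The forecaster thought the imino group on C5 should stabilise positive character as C5-O3 stretches. It thought the hydroxyl lone pairs on C9 should help hold charge as N7 takes on nitroso character. The forecaster concluded that these polar effects should bring the barrier somewhat below that of a pure hydrocarbon shift. The forecaster judged the step to be roughly neutral to mildly uphill, and it expected the transition state near the middle of the path. The forecaster pictured C5-O3 clearly broken at that point but not yet far apart. It expected C9-C5 to be the longer of the two, because carbon-carbon bonds should begin forming from greater separation.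

What does the saddle point look like? The calculation locates it with a single imaginary frequency of 802i cm-1, and the path runs in one stage.

The bond being cut is the place to begin. The path starts from a C5-O3 distance of 1.37 Å at the reactant end of the path and reaches a C5-O3 distance of 1.88 Å at the transition state. The forecast of 1.95 Å for C5-O3 came out 0.07 Å too long, which counts as a hit.

Now the carbon-carbon side. The new bond is finished at a C9-C5 distance of 1.53 Å at the product end of the path, and the path passes through a C9-C5 distance of 2.07 Å at the transition state. For this bond, the forecast of 2.10 Å for C9-C5 came out 0.03 Å too long, which counts as a hit.

How far has each bond come at that point? For this question, by bond order is meant the Wiberg bond order in the IAO basis, by charge the IAO charge, at B3LYP-D3(BJ)/def2-SVP. The two bonds on the move show a bond order of 0.36 for C9-C5 at the transition state and a bond order of 0.45 for C5-O3. The other two bonds of the ring show a bond order of 1.43 for O3-N7 and a bond order of 1.30 for C9-N7.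

Next, the motion of the atoms across the saddle point. C5-O3 makes up 60% of the stretching of the two forming and breaking bonds in the imaginary mode, and C9-C5 makes up 40% of the stretching of the two forming and breaking bonds in the imaginary mode.

Then the progress of each bond. C9-C5 stands at 38% of its change in bond order at the transition state, and C5-O3 stands at 56% of its change in bond order. At the transition state, C5-O3 is further along than C9-C5. On average the two forming and breaking bonds stand at 47% of their change in bond order at the transition state, and the two bonds show a synchronicity of 0.80 at the transition state. For the look of the transition state as a whole, the blind forecast that the transition state would be central holds: the transition state is central.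

That leaves the cost of the step. For the energies, the level is ωB97M-V/def2-TZVP//B3LYP-D3(BJ)/def2-SVP in the gas phase and the energies are given in electronic energy, unless something else is named; a barrier is counted from the minimum at the reactant end of the path. The step comes with a 24.9 kcal/mol reaction energy in electronic energy between the minima at the two ends of the path at ωB97M-V/def2-TZVP//B3LYP-D3(BJ)/def2-SVP in the gas phase. At this level, the step is further uphill than the forecaster's guess of roughly neutral to mildly uphill. The climb to the saddle point comes next: on the geometries optimised at B3LYP-D3(BJ)/def2-SVP, the saddle point's and those of the minima on both sides, the barrier in electronic energy above the minimum at the reactant end of the path in the gas phase comes to 81.2 kcal/mol at B3LYP-D3(BJ)/def2-SVP, 88.7 kcal/mol at M06-2X/def2-TZVP and 85.5 kcal/mol at ωB97M-V/def2-TZVP. The blind forecast of 42.0 kcal/mol for the barrier in electronic energy above the minimum at the reactant end of the path at ωB97M-V/def2-TZVP//B3LYP-D3(BJ)/def2-SVP in the gas phase came out 43.5 kcal/mol too low.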